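What could the forecaster see? It had the structures, the bonds that change, the level and the medium. It could not see a single computed number. I take the same view and read the drawing it had: `COC(=O)[C@@:8]12C[C@@H](c3ccco3)[C@@H:2]([CH:7]=[CH:5]1)[O:6][C:9]2=O>>COC(=O)[C:8]1=[CH:5][CH:7]=[CH:2][C@H](c2ccco2)C1.O=[C:9]=[O:6]`

As drawn, from left to right, this step is a retro-Diels-Alder loss of carbon dioxide from the bicyclic adduct of a 2-pyrone and an alkene.

I read the left side. C8 and C2 are the two bridgeheads of a bicyclic lactone. Three bridges join them. One is C5 and C7, joined by a double bond. One is O6 and C9, the lactone link, and C9 also bears a carbonyl oxygen. The third is a methylene carbon and a carbon bearing a furan ring. C8 also bears the ester group. C2 is bonded to O6 and C7.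

Now the right side. C8-C9 and C2-O6 break, and the O6-C9 unit leaves as carbon dioxide. O6-C9 rises to a double bond. C8-C5 and C7-C2 rise to double bonds, and C5-C7 drops to a single bond. What stays is a six-membered carbon ring with a conjugated diene and the ester group on C8.

Now the forecast. The forecaster pictured a thermally allowed extrusion. It reasoned that carbon dioxide and a conjugated diene would make the step strongly downhill. It concluded that this gain should keep the barrier down. Mild stabilization from the ester group should help as well.

Then the lengths. The forecaster expected the ester group on C8 to conjugate with the emerging diene. It reasoned that this would stabilize that end and let C8-C9 stretch further. It expected C2-O6 to begin readily at its allylic carbon. It argued that this bond would need to go less far to reach the saddle point. It concluded that C8-C9 would be somewhat longer than C2-O6 there. The forecaster judged that the transition state would be central.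

I turn to the calculation, and the energy comes in here. Barriers are counted from the reactant at its lowest located minimum; unless something else is named they are given in electronic energy, in the gas phase, at ωB97M-V/def2-TZVP//B3LYP-D3(BJ)/def2-SVP. For the whole step I write down a reaction energy of -6.6 kcal/mol in electronic energy between the separate, relaxed molecules of the two sides at ωB97M-V/def2-TZVP//B3LYP-D3(BJ)/def2-SVP in the gas phase. The climb to the saddle point comes out as a barrier of 36.6 kcal/mol in electronic energy above the reactant at its lowest located minimum at ωB97M-V/def2-TZVP//B3LYP-D3(BJ)/def2-SVP in the gas phase. The blind forecast of 31.0 kcal/mol for the barrier in electronic energy above the reactant at its lowest located minimum at ωB97M-V/def2-TZVP//B3LYP-D3(BJ)/def2-SVP in the gas phase lies 5.6 kcal/mol under the calculated value.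

I commit to that and go to the geometry. The saddle point has a single imaginary frequency of 538i cm-1. Of the stretching of the two breaking bonds in the imaginary mode, C8-C9 makes up 66%.

I take the carbon-carbon bond now. The path runs from C8-C9 measuring 1.54 Å at the reactant end of the path to C8-C9 measuring 1.84 Å at the transition state. The forecast of 2.25 Å for C8-C9 is 0.41 Å longer than the calculated value.

The other breaking bond is next. Here I read C2-O6 measuring 1.45 Å at the reactant end of the path and C2-O6 measuring 2.13 Å at the transition state. The forecast of 2.05 Å for C2-O6 is 0.08 Å shorter than the calculated value and counts as a hit. But the forecast that C8-C9 would be longer than C2-O6 at the saddle point does not hold.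

The lengths are done. I move on to the bonding. Bond orders are Wiberg bond orders in the IAO basis and charges are IAO charges, at B3LYP-D3(BJ)/def2-SVP. The saddle point has C8-C9 with a bond order of 0.54 at the transition state and C2-O6 with a bond order of 0.29. Around the ring I find C8-C5 with a bond order of 1.23, C7-C2 with a bond order of 1.39 and C5-C7 with a bond order of 1.49. The leaving unit has O6-C9 with a bond order of 1.52.

I check the charges on that unit as well. Its oxygen pairs O6 with a charge of -0.33 e at the reactant end of the path with O6 with a charge of -0.43 e at the transition state. Its carbon pairs C9 with a charge of 0.52 e at the reactant end of the path with C9 with a charge of 0.53 e at the transition state.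

Sequence comes next. Along the path C2-O6 changes before C8-C9. I put the bond orders on a common scale of progress. C8-C9 has covered 40% of the way to its product bond order at the transition state, and C2-O6 has covered 68% of the way to its product bond order. On average the two breaking bonds stand at 54% of their change in bond order. The blind forecast that the transition state would be central holds: the saddle point is central.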